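`N#CC[N:4]=[N+:7]=[N-:2].CCO[CH:9]=[C:3](C)C`

Start with a ring of five atoms: N4, N7 and N2 from the azide chain, C9 and C3 from the alkene, as you see them in `N#CC[N:4]=[N+:7]=[N-:2].CCO[CH:9]=[C:3](C)C>>CCO[C@@H:9]1[N:4](CC#N)[N:7]=[N:2][C:3]1(C)C`. Read across the arrow and you find two new bonds, N4-C9 and N2-C3, closing that ring. C9 carries the ethoxy group, C3 carries two methyl groups, and the alkene `CCOC=C(C)C` is the same in both reactions. What differs? Only the group on N4. In the cyanomethyl member the azide is `N#CCN=[N+]=[N-]`, and in the methoxymethyl member it is `COCN=[N+]=[N-]`. Notice where that puts the change: directly on an atom that gains a bond, one of the five in the ring. You now have two questions. What happens to the barrier? And what happens at the transition state, bond by bond?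

Take the energy now. Unless something else is named, an energy here is an electronic energy at ωB97M-V/def2-TZVP on geometries from B3LYP-D3(BJ)/def2-SVP in the gas phase and a barrier is counted from the separated molecules. In the calculation, from the cyanomethyl member to the methoxymethyl member the barrier in electronic energy above the separated molecules at ωB97M-V/def2-TZVP//B3LYP-D3(BJ)/def2-SVP in the gas phase goes up by 3.3 kcal/mol, from 15.9 kcal/mol to 19.2 kcal/mol.

Now to the transition states. The charges are IAO charges and the bond orders are of Wiberg's kind, in the IAO basis, at B3LYP-D3(BJ)/def2-SVP. The group stands on N4. The bond to ask about next is N4-C9. How long is it in each member? N4-C9 at the transition state of the cyanomethyl member, 2.36 Å, is longer than that bond at the transition state of the methoxymethyl member, 2.29 Å. And the other new bond, with the charges on its atoms and on N4? The two members are about the same in the N2-C3 distance, the charge on N4, the charge on N2 and the charge on C3, all at the transition state. What about C9, the carbon bearing the ethoxy group? The optimised structures show a charge of 0.12 e on C9 at the transition state of the cyanomethyl member and a charge of 0.10 e on C9 at the transition state of the methoxymethyl member.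

Which of the two new bonds has come further within each member? At the transition state of the cyanomethyl member, N4-C9 is less advanced than N2-C3, and at the transition state of the methoxymethyl member, N4-C9 is less advanced than N2-C3. Where does each saddle point stand on the path? The transition state is early in both members. And where does the step end, once the ring is closed? The reaction energy in electronic energy between the separate, relaxed molecules of the two sides at ωB97M-V/def2-TZVP//B3LYP-D3(BJ)/def2-SVP in the gas phase for the cyanomethyl member, -37.9 kcal/mol, is lower than that for the methoxymethyl member, -36.7 kcal/mol. Does the N4-C9 distance at the transition state go along with the barrier in this pair? In this pair the lower barrier in electronic energy above the separated molecules at ωB97M-V/def2-TZVP//B3LYP-D3(BJ)/def2-SVP in the gas phase goes with the longer N4-C9 distance at the transition state.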